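The bonds to be made and broken stand in the labels of `c1ccc([C:8]2=[CH:4][CH:6]=[CH:5][C@@H:1]2[SiH3:7])cc1>>c1ccc([C:8]2=[CH:1][C@@H:5]([SiH3:7])[CH:6]=[CH:4]2)cc1`: Si7-C5 forms and Si7-C1 breaks. As drawn, from left to right, this step is a [1,5]-sigmatropic shift of a silyl group around a cyclopentadiene ring.

The reactant, `[SiH3:7][C@H:1]1[CH:5]=[CH:6][CH:4]=[C:8]1c1ccccc1`, is built on a five-membered carbon ring, and going round it the atoms are C1, C8, C4, C6 and C5. C1 is the one saturated ring carbon. It bears the silyl group, which is Si7 with its three hydrogens, and one hydrogen of its own, and its ring neighbours are C8 and C5. The other four ring atoms make up the diene, with a double bond between C8 and C4, a single bond between C4 and C6, and a double bond between C6 and C5. C8 carries the phenyl group and no hydrogen, while C4, C6 and C5 carry one hydrogen each. The two neighbours of C1 are therefore different: one holds the phenyl group and the other, C5, holds a hydrogen. C5 is the carbon that takes on the silicon.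

Silicon is the one atom that changes its partner. All five ring atoms stay bonded in the same sequence, and the phenyl ring has no bond among those that change. Within the five-membered ring, C5-C6 drops to a single bond and C4-C8 drops to a single bond, while C1-C8 rises to a double bond and C6-C4 rises to a double bond.

What is new in the product, `[SiH3:7][C@H:5]1[CH:6]=[CH:4][C:8](c2ccccc2)=[CH:1]1`, is a saturated C5 bearing the silyl group and one hydrogen, and a C1 that keeps one hydrogen and is double-bonded to the phenyl-bearing C8.

Counted from the reactant at its lowest located minimum: electronic energies, gas phase, geometries from B3LYP-D3(BJ)/def2-SVP throughout. Between M06-2X/def2-TZVP and ωB97M-V/def2-TZVP this step's barrier moves by +0.9 kcal/mol: from 11.7 kcal/mol to 12.6 kcal/mol. Among the 212 steps of its class computed alike the median move is +1.0 kcal/mol; between +0.7 kcal/mol and +1.1 kcal/mol lie eight of ten: this step lies inside that span. For a next step of this class computed alike: add the class's median to the barrier at M06-2X/def2-TZVP and allow for 0.3 kcal/mol: so near the sum came to the barrier at ωB97M-V/def2-TZVP in eight of ten or more of these steps. For this step the sum is 12.7 kcal/mol and the barrier at ωB97M-V/def2-TZVP 12.6 kcal/mol: 0.1 kcal/mol apart, within the allowance.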